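In `COC(=O)c1ccc([C:2]2=[CH:1][CH2:9]O[CH2:3]2)cc1>>COC(=O)c1ccc(-[c:2]2[cH:1][cH:9]o[cH:3]2)cc1.[H][H]`, the ring oxygen is bonded to both C9 and C3, and each of these two carbons carries two hydrogens. The step drawn here, read from left to right, is a loss of dihydrogen from a five-membered ring (a 1,4-elimination across the ring).

What else sits on the ring of the reactant? C9 is attached to C1, C3 is attached to C2, and C1 and C2 share a double bond, which closes a five-membered ring: a dihydrofuran. C1 bears one hydrogen. C2 bears a benzene ring, and that benzene ring carries a methyl ester group at the para position. C3 therefore has the aryl-bearing carbon as its neighbour, while C9 has the carbon with the single hydrogen as its neighbour.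

Which bonds to hydrogen change? H9 is one of the two hydrogens on C9, and H3 is one of the two on C3. H9-C9 breaks and C3-H3 breaks. H9-H3 forms, and this new bond is the whole of the second product, dihydrogen.

What becomes of the carbon skeleton of the ring? C9-C1 rises to a double bond, C2-C3 rises to a double bond, and C1-C2 drops to a single bond.

What is the organic product? The new ring is a furan with the aryl group on C2, and C9 and C3 now bear one hydrogen each.

Electronic energies in the gas phase, barriers from the reactant at its lowest located minimum; both levels on geometries from B3LYP-D3(BJ)/def2-SVP.

The barrier of this step: 55.7 kcal/mol at M06-2X/def2-TZVP; 54.0 kcal/mol at ωB97M-V/def2-TZVP; the move, -1.7 kcal/mol.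

In its class 266 steps are computed alike, median move -1.1 kcal/mol; between -1.7 kcal/mol and -0.9 kcal/mol fall eight of ten moves: this step lies at the lower edge of that span.

The barrier at ωB97M-V/def2-TZVP of a next step computed alike is estimated by its barrier at M06-2X/def2-TZVP with the class's median added, give or take 0.6 kcal/mol: eight of ten or more of the counted steps lay inside.

The bare distance between this step's two barriers is 1.7 kcal/mol; counting the median in, the sum is 54.6 kcal/mol, the distance 0.6 kcal/mol: within the allowance.

The 266 steps counted include this step.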